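I need two new bonds in `CSc1ccc([N:5]=[N+:9]=[N-:7])cc1.C[C:8]#[CH:4]>>CSc1ccc(-[n:5]2[n:9][n:7][cH:4][c:8]2C)cc1`: N5-C8 and N7-C4. As drawn, nothing breaks outright. N5-N9, N9-N7 and C8-C4 each stay as bonds of the product ring. N5 carries the aryl ring, C8 the methyl group, C4 its hydrogen. So N5, N9, N7, C4 and C8 close a five-membered ring in the product. As drawn, from left to right, this step is a 1,3-dipolar cycloaddition of an azide to an alkyne.

Now I fix the structures. The saddle point and the minima on both sides were optimised at B3LYP-D3(BJ)/def2-SVP. At that saddle point the reacting atoms form a ring of five atoms. Every other level I take up is a single point on those structures. Two questions stay open. How high is the barrier at each level? And how large is the reaction energy at each? I settle the convention now: the level is B3LYP-D3(BJ)/def2-SVP in the gas phase, the energies are given in electronic energy and a barrier is counted from the separated molecules, unless something else is named.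

I begin with the level that produced the structures. The calculation finds a 14.4 kcal/mol barrier above the separated molecules, in electronic energy at B3LYP-D3(BJ)/def2-SVP in the gas phase. For the whole step I note a reaction energy that comes to -69.9 kcal/mol between the separate, relaxed molecules of the two sides, in electronic energy at B3LYP-D3(BJ)/def2-SVP in the gas phase.

Now I change the basis set. I write down a 17.6 kcal/mol barrier above the separated molecules, in electronic energy at B3LYP-D3(BJ)/def2-TZVP//B3LYP-D3(BJ)/def2-SVP in the gas phase. The step itself comes with a reaction energy that comes to -62.8 kcal/mol between the separate, relaxed molecules of the two sides, in electronic energy at B3LYP-D3(BJ)/def2-TZVP//B3LYP-D3(BJ)/def2-SVP in the gas phase. Set against B3LYP-D3(BJ)/def2-SVP, B3LYP-D3(BJ)/def2-TZVP//B3LYP-D3(BJ)/def2-SVP raises the barrier, counted from the separated molecules, by 3.2 kcal/mol; both barriers are in electronic energy in the gas phase.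

I keep that basis set and change the functional. This gives me a 17.0 kcal/mol barrier above the separated molecules, in electronic energy at PBE0-D3(BJ)/def2-TZVP//B3LYP-D3(BJ)/def2-SVP in the gas phase. Beside it I put a reaction energy that comes to -73.4 kcal/mol between the separate, relaxed molecules of the two sides, in electronic energy at PBE0-D3(BJ)/def2-TZVP//B3LYP-D3(BJ)/def2-SVP in the gas phase. Set against B3LYP-D3(BJ)/def2-SVP, PBE0-D3(BJ)/def2-TZVP//B3LYP-D3(BJ)/def2-SVP raises the barrier, counted from the separated molecules, by 2.6 kcal/mol; both barriers are in electronic energy in the gas phase.

Another functional on that basis set. I get a 22.8 kcal/mol barrier above the separated molecules, in electronic energy at M06-2X/def2-TZVP//B3LYP-D3(BJ)/def2-SVP in the gas phase. The step carries a reaction energy that comes to -67.2 kcal/mol between the separate, relaxed molecules of the two sides, in electronic energy at M06-2X/def2-TZVP//B3LYP-D3(BJ)/def2-SVP in the gas phase. Set against B3LYP-D3(BJ)/def2-SVP, M06-2X/def2-TZVP//B3LYP-D3(BJ)/def2-SVP raises the barrier, counted from the separated molecules, by 8.4 kcal/mol; both barriers are in electronic energy in the gas phase.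

One more functional on that basis set. Here I have a 20.3 kcal/mol barrier above the separated molecules, in electronic energy at ωB97M-V/def2-TZVP//B3LYP-D3(BJ)/def2-SVP in the gas phase. With it goes a reaction energy that comes to -70.9 kcal/mol between the separate, relaxed molecules of the two sides, in electronic energy at ωB97M-V/def2-TZVP//B3LYP-D3(BJ)/def2-SVP in the gas phase. Set against B3LYP-D3(BJ)/def2-SVP, ωB97M-V/def2-TZVP//B3LYP-D3(BJ)/def2-SVP raises the barrier, counted from the separated molecules, by 5.9 kcal/mol; both barriers are in electronic energy in the gas phase.

The final level brings a basis set of its own. I record a 19.7 kcal/mol barrier above the separated molecules, in electronic energy at ωB97X-D/6-311+G(d,p)//B3LYP-D3(BJ)/def2-SVP in the gas phase. For the step I note a reaction energy that comes to -72.0 kcal/mol between the separate, relaxed molecules of the two sides, in electronic energy at ωB97X-D/6-311+G(d,p)//B3LYP-D3(BJ)/def2-SVP in the gas phase. Set against B3LYP-D3(BJ)/def2-SVP, ωB97X-D/6-311+G(d,p)//B3LYP-D3(BJ)/def2-SVP raises the barrier, counted from the separated molecules, by 5.3 kcal/mol; both barriers are in electronic energy in the gas phase.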